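At first sight of `CS(=O)(=O)[N:6]=[N+:8]=[N-:9].CC[C:1]#[C:5]C>>CC[c:1]1[n:6](S(C)(=O)=O)[n:8][n:9][c:5]1C`, the forecaster reasoned that the sulfonyl group would pull density out of the azide. As drawn, from left to right, this step is a 1,3-dipolar cycloaddition of an azide to an alkyne. Partner A is `CS(=O)(=O)[N:6]=[N+:8]=[N-:9]`, which bears N6, N8 and N9, and partner B is `C[C:5]#[C:1]CC`, which bears C1 and C5.

The structures fix what has to happen. N6 carries the sulfonyl group and must bond to C1, the alkyne carbon that bears the ethyl group. N9 stands at the open end of the azide and must bond to C5, the alkyne carbon that bears the methyl group. The product ring has five atoms, three of them nitrogen. Three things have to be known before anything can be said of this step: how high the barrier stands, how long each new bond is at the saddle point, and where on the path that saddle point lies.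

The forecaster argued that density should flow from the alkyne into the azide, and, mistakenly, that this flow should favour bonding at N6, though the electrophilic end of an azide is the terminal nitrogen, here N9. It concluded that N6-C1 should be the shorter of the two new bonds at the saddle point, with N9-C5 the longer. The forecaster thought that both partners would have to bend appreciably, and that the two alkyl groups should add to the barrier. It reasoned that closing the new ring should release a great deal of energy, so the transition state should be early.

A convention comes first: the level is ωB97M-V/def2-TZVP//B3LYP-D3(BJ)/def2-SVP in the gas phase, the energies are given in electronic energy and a barrier is counted from the separated molecules, unless something else is named. Between the ends of the path the calculation gives a reaction energy of -65.5 kcal/mol at ωB97M-V/def2-TZVP//B3LYP-D3(BJ)/def2-SVP in the gas phase, in electronic energy, between the separate, relaxed molecules of the two sides. How much does reaching the saddle point cost each molecule in shape, and how much comes back from their contact? The 23.3 kcal/mol of electronic energy to distort partner A, the 8.9 kcal/mol of electronic energy to distort partner B and the electronic interaction energy of -19.1 kcal/mol between them add up to the barrier of 13.1 kcal/mol in electronic energy above the separated molecules at B3LYP-D3(BJ)/def2-SVP in the gas phase. Does a continuum around the molecules move the barrier? The barrier, counted from the separated molecules, rises by 1.5 kcal/mol on the way from the gas phase into a conductor-like polarizable continuum model of toluene, at B3LYP-D3(BJ)/def2-SVP, in electronic energy. The barrier, counted from the separated molecules, rises by 2.6 kcal/mol on the way from the gas phase into a conductor-like polarizable continuum model of acetonitrile, at B3LYP-D3(BJ)/def2-SVP, in electronic energy. Next, how high is the barrier? Level after level on the same structures (the saddle point and the minima on both sides, from B3LYP-D3(BJ)/def2-SVP), the barrier in electronic energy above the separated molecules in the gas phase reads 13.1 kcal/mol at B3LYP-D3(BJ)/def2-SVP, 18.7 kcal/mol at M06-2X/6-311+G(d,p), 17.5 kcal/mol at M06-2X/6-31G(d), 21.5 kcal/mol at ωB97X-D/def2-TZVP and 19.3 kcal/mol at ωB97M-V/def2-TZVP. The blind forecast of 22.5 kcal/mol for the barrier in electronic energy above the separated molecules at ωB97M-V/def2-TZVP//B3LYP-D3(BJ)/def2-SVP in the gas phase was 3.2 kcal/mol too high.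

Now the geometry: how long is each new bond at the saddle point? The optimised structure has N6-C1 measuring 2.29 Å at the transition state. The forecast of 2.15 Å for N6-C1 was 0.14 Å too short, which counts as a hit. At the other end of the azide, the calculation has N9-C5 measuring 2.12 Å. The forecast of 2.28 Å for N9-C5 was 0.16 Å too long. The guess that N6-C1 would be the shorter of the two new bonds did not hold. As a yardstick, the path closes with N6-C1 measuring 1.37 Å at the product end of the path and N9-C5 measuring 1.37 Å.

A length alone leaves open how much bonding has taken place and how much charge has moved. Bond orders are Wiberg bond orders in the IAO basis and charges are IAO charges, at B3LYP-D3(BJ)/def2-SVP. Across the gap between the molecules, partner A has taken up 0.14 e of charge at the transition state, and partner B has given up 0.14 e of charge at the transition state. Within the reacting atoms the calculation has a bond order of 2.14 for N8-N9 at the transition state and a bond order of 2.45 for C1-C5. The new bonds stand at a bond order of 0.22 for N6-C1 and a bond order of 0.32 for N9-C5. N6-C1 has covered 18% of the way to its product bond order, and N9-C5 has covered 24% of the way to its product bond order. Where does that place the saddle point? The two forming bonds have made 21% of their change in bond order on average. The blind forecast that the transition state would be early holds: the transition state is early.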